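`[H]/N=[C:6](/C)[O:5][C:2](N)=[CH2:7]`

How far does the barrier of this step shift between two kinds of calculation, and what do I allow for on a next step of its kind?

Start with what sits on the reacting atoms in the drawing, where C6 bears a methyl group and the nitrogen of an imine group, doubly bonded and carrying one hydrogen, and C2 bears an amino group: `[H]/N=[C:6](/C)[O:5][C:2](N)=[CH2:7]>>[H]/N=[C:6](/C)[CH2:7][C:2](N)=[O:5]`. The steps of one class all share one pattern of changing bonds between the same elements; in this step a carbon-carbon bond forms, a carbon-oxygen bond breaks, a carbon-oxygen single bond becomes a double bond and a carbon-carbon double bond becomes a single bond; the members are steps that start from one molecule, taken from a public data set and computed anew. Membership goes by the changing bonds and by which of them share an atom, not by what else the molecule bears; the largest member has 10 non-hydrogen atoms.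

The reactant is a single open-chain molecule. O5 links C6 to C2, and C2 also carries C7, a terminal methylene, through a carbon-carbon double bond. In the step, C6-C7 forms and C6-O5 breaks, and C2-O5 rises to a double bond and C2-C7 drops to a single bond. At the saddle point C6, O5, C2 and C7 form a ring of four atoms. The new C6-C7 bond makes C7 a methylene between the imine carbon C6 and C2, and C2 now bears O5 as the carbonyl oxygen of a primary amide.

Barriers from the minimum at the reactant end of the path, in electronic energy, in the gas phase, on geometries optimised at B3LYP-D3(BJ)/def2-SVP. This step's barrier reads 48.6 kcal/mol at M06-2X/def2-TZVP and 46.1 kcal/mol at ωB97M-V/def2-TZVP, a move by -2.5 kcal/mol. In its class, 82 steps computed alike, the same change comes to -3.0 kcal/mol in the median and to between -3.8 kcal/mol and -1.1 kcal/mol in eight of ten: this step lies inside that span. For a next step computed alike expect the barrier at ωB97M-V/def2-TZVP within 1.9 kcal/mol of its barrier at M06-2X/def2-TZVP plus the class's median: the sum lay that near in eight of ten or more of the steps counted. If nothing is added, this step's barrier at M06-2X/def2-TZVP is 2.5 kcal/mol off the one at ωB97M-V/def2-TZVP; the sum with the median, 45.6 kcal/mol, is 0.5 kcal/mol off, within the allowance. This step is one of the 82 steps counted.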